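`CC(C)[C:8](=[O:4])[CH:7]=[C:3]=[O:5].CO[C:2]#[CH:10]`

Student: what happens to this cycloaddition when the methyl group on C2 of the alkyne is replaced by a methoxy group?

Tutor: Take the drawing before any number. The methoxy member is `CC(C)[C:8](=[O:4])[CH:7]=[C:3]=[O:5].CO[C:2]#[CH:10]>>CO[c:2]1[o:4][c:8](C(C)C)[cH:7][c:3](=[O:5])[cH:10]1`, and the methyl member is `CC(C)[C:8](=[O:4])[CH:7]=[C:3]=[O:5].C[C:2]#[CH:10]>>CC(C)[c:8]1[o:4][c:2](C)[cH:10][c:3](=[O:5])[cH:7]1`. The partner with the ketene unit is the same in both, and an isopropyl group sits on its C8, next to the carbonyl oxygen O4. Two bonds form, O4-C2 and C3-C10, and a new ring closes. The group that varies stands directly on C2, an atom that takes one of the new bonds. C10, at the other end of the triple bond, carries a hydrogen in both members.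

Now, what could one foresee from these structures alone? The forecaster reasoned that C3 would be strongly electrophilic. It reasoned that the lone pair of the methoxy oxygen would push electron density onto C10, and that C10 would attack C3. The same lone pair should stabilize positive charge on C2 as O4 closes onto it. A methyl group on C2 should do this only weakly. The forecaster concluded that the methoxy member would have the lower barrier. It guessed a size for the gap as well.

Unless something else is named, an energy here is an electronic energy at ωB97M-V/def2-TZVP on geometries from B3LYP-D3(BJ)/def2-SVP in the gas phase, and a barrier is counted from the separated molecules. The blind forecast that the methoxy member would have the lower barrier holds: the barrier in electronic energy above the separated molecules at ωB97M-V/def2-TZVP//B3LYP-D3(BJ)/def2-SVP in the gas phase for the methoxy member, 10.8 kcal/mol, is lower than that for the methyl member, 20.4 kcal/mol. In the calculation, the barrier in electronic energy above the separated molecules at ωB97M-V/def2-TZVP//B3LYP-D3(BJ)/def2-SVP in the gas phase of the methoxy member lies 9.6 kcal/mol below that of the methyl member. As for the size of that gap, the blind forecast of 6.0 kcal/mol for the gap by which the methoxy member would lie below the other, both barriers taken in electronic energy above the separated molecules at ωB97M-V/def2-TZVP//B3LYP-D3(BJ)/def2-SVP in the gas phase, came out 3.6 kcal/mol too small.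

Let us walk through the two transition states, and you can compare them for yourself. One convention comes in here: the bond orders are of Wiberg's kind, in the IAO basis, at B3LYP-D3(BJ)/def2-SVP. You changed a group on C2, and a good thing to ask about is the bond closing onto that atom. For O4-C2, the optimised structures show that O4-C2 at the transition state of the methoxy member, 2.63 Å, is longer than that bond at the transition state of the methyl member, 2.32 Å. In terms of bond order, the share of its change in bond order that O4-C2 has made at the transition state of the methyl member, 12%, is larger than that at the transition state of the methoxy member, 3%.

Then turn to the other new bond, at the opposite end of the triple bond. For C3-C10, C3-C10 at the transition state of the methoxy member, 2.10 Å, is longer than that bond at the transition state of the methyl member, 2.02 Å. Its bond order tells that the share of its change in bond order that C3-C10 has made at the transition state of the methyl member, 34%, is larger than that at the transition state of the methoxy member, 28%.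

Now compare the two bonds inside each member. At the transition state of the methoxy member, O4-C2 is less advanced than C3-C10, and at the transition state of the methyl member, C3-C10 is further along than O4-C2. On the position along the path, the transition state is early in both members.

Next, look at where the step ends: the reaction energy in electronic energy between the separate, relaxed molecules of the two sides at ωB97M-V/def2-TZVP//B3LYP-D3(BJ)/def2-SVP in the gas phase for the methoxy member, -70.2 kcal/mol, is lower than that for the methyl member, -58.9 kcal/mol. For comparison, the barrier in electronic energy above the separated molecules at B3LYP-D3(BJ)/def2-SVP in the gas phase for the methoxy member, 4.0 kcal/mol, is lower than that for the methyl member, 13.1 kcal/mol.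

How does the barrier go with the O4-C2 distance at the transition state?

In this pair the lower barrier in electronic energy above the separated molecules at ωB97M-V/def2-TZVP//B3LYP-D3(BJ)/def2-SVP in the gas phase goes with the longer O4-C2 distance at the transition state.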